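On one side stands the nitrone `C/[CH:6]=[N+:7](/C)[O-:5]`. C6 carries a methyl group and a hydrogen and is double-bonded to N7. N7 carries a second methyl group and the formal positive charge, and O5, bonded to N7, carries the formal negative charge. On the other side stands the alkyne `CC(=O)N(C)C[C:3]#[CH:9]`. C9 is its terminal carbon and carries a hydrogen. C3 carries a methylene group, and that methylene group is joined to an amide nitrogen, which also bears a methyl group and an acetyl group.

The reaction as drawn is `C/[CH:6]=[N+:7](/C)[O-:5].CC(=O)N(C)C[C:3]#[CH:9]>>CC(=O)N(C)C[C:3]1=[CH:9][C@H:6](C)[N:7](C)[O:5]1`.

As drawn, from left to right, this step is a 1,3-dipolar cycloaddition of a nitrone to an alkyne.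

Two bonds form, C6-C9 and O5-C3. The drawn product holds a ring of five atoms. C3, C9, C6, N7 and O5 make up that ring. C6-N7 drops to a single bond. C9-C3 is drawn triple in the alkyne and double in the ring. N7-O5 is drawn single on both sides. C3 keeps its methylene group and C9 keeps its hydrogen. C6 ends up with four different neighbours: a methyl group, a hydrogen, N7 and C9.

By bond order is meant the Wiberg bond order in the IAO basis, by charge the IAO charge. Where on the path does the transition state lie? The transition state lies at 40% of the stretch of the path in which the bonds change. The path runs in one stage.

The two forming bonds are the next thing to ask about. How far have they come at the transition state? The two forming bonds have made 31% of their change in bond order at the transition state, on average: by that measure (under 40% early, over 60% late) it is early; where it lies on the way, in per cent of the stretch, is another measure.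

Energies enter here. The level is B3LYP-D3(BJ)/def2-SVP in the gas phase, the energies are given in electronic energy and a barrier is counted from the complex of the two partners, unless something else is named. How high does the transition state stand? The calculation gives a 16.8 kcal/mol barrier at B3LYP-D3(BJ)/def2-SVP in the gas phase, in electronic energy, above the complex of the two partners. Beside it stands an 18.6 kcal/mol barrier at ωB97M-V/def2-TZVP//B3LYP-D3(BJ)/def2-SVP in the gas phase, in electronic energy, above the complex of the two partners.

Past the transition state, the atoms to look at are C6 with C9 and O5 with C3. 51% of the way along the stretch of the path in which the bonds change, the electronic energy at B3LYP-D3(BJ)/def2-SVP in the gas phase lies 14.6 kcal/mol above the complex of the two partners; C6-C9 measures 2.03 Å (bond order 0.52), O5-C3 measures 2.03 Å (0.43).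

C6-C9 and O5-C3 are the bonds to read again at the next point. 97% of the way along that stretch, the energy lies at -28.6 kcal/mol; C6-C9 measures 1.56 Å (bond order 0.96), O5-C3 measures 1.47 Å (0.96).

The point at 97% of that stretch is not the path's end: its energy stands 12.6 kcal/mol above the minimum at the product end of the path. The step comes out with a -41.2 kcal/mol reaction energy at B3LYP-D3(BJ)/def2-SVP in the gas phase, in electronic energy, between the minima at the two ends of the path.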